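In `[CH2:9]=[S+:4][O-:6].c1cncc(C[C:7]#[CH:2])c1>>c1cncc(C[C:7]2=[CH:2][O:6][S:4][CH2:9]2)c1`, C7 carries a methylene link to a pyridine ring and C2 carries a hydrogen. On the other molecule, C9 is a methylene end on S4, and S4 bears O6, drawn with the negative charge opposite the positive charge on sulfur. Partner A is `[CH2:9]=[S+:4][O-:6]`, which bears S4, O6 and C9, and partner B is `[CH:2]#[C:7]Cc1cccnc1`, which bears C2 and C7. As drawn, from left to right, this step is a 1,3-dipolar cycloaddition of a sulfine (a thiocarbonyl oxide) to an alkyne.

Two bonds have to form, C9-C7 and O6-C2. C9-S4 drops to a single bond, and C7-C2, triple on the left, is double on the right. The product, `C1=C(Cc2cccnc2)CSO1`, is a five-membered ring with sulfur and oxygen as neighbours. Does the path pass through an intermediate on the way there?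

The path runs in one stage. Its transition state joins five atoms in a ring and has lengths of 2.17 Å for C9-C7 and 2.20 Å for O6-C2 at the transition state.

How far have the new bonds come at that point? The bond orders are of Wiberg's kind, in the IAO basis and the charges are IAO charges, at B3LYP-D3(BJ)/def2-SVP. The two forming bonds have made 32% of their change in bond order on average at the transition state, and the bond order of O6-C2 at the transition state, 0.30, is smaller than that of C9-C7, 0.37. For the bonds already drawn, the calculation has a C9-S4 bond order of 1.37 at the transition state, a C7-C2 bond order of 2.48 and an S4-O6 bond order of 1.17.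

Where does this structure lie between the two ends of the path? The saddle point is early.

Which partner gives electrons as the two molecules meet? Partner B has given up 0.05 e of charge at the transition state, and partner A has taken up 0.05 e of charge at the transition state. In the frontier orbitals of the pair, the gap from the HOMO of partner B to the LUMO of partner A at B3LYP-D3(BJ)/def2-SVP, 4.7 eV, is smaller than the gap from the HOMO of partner A to the LUMO of partner B at B3LYP-D3(BJ)/def2-SVP, 6.4 eV.

How high is the climb to the saddle point? Unless something else is named, barriers are counted from the separated molecules and given in electronic energy, in the gas phase, at PBE0-D3(BJ)/def2-SVP//B3LYP-D3(BJ)/def2-SVP. The calculation finds a barrier that comes to 11.4 kcal/mol above the separated molecules, in electronic energy at PBE0-D3(BJ)/def2-SVP//B3LYP-D3(BJ)/def2-SVP in the gas phase.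

And where does the step end? The ring closes with a reaction energy of -73.5 kcal/mol between the separate, relaxed molecules of the two sides, in electronic energy at PBE0-D3(BJ)/def2-SVP//B3LYP-D3(BJ)/def2-SVP in the gas phase. Oxidised sulfur needs a larger basis than def2-SVP. On the same geometries the more reliable ωB97M-V/def2-TZVP gives this step a barrier of 22.6 kcal/mol and a reaction energy of -52.4 kcal/mol.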